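`Clc1cccc([N:3]=[N+:8]=[N-:2])c1.COC(=O)[CH:4]=[CH2:5]`

The ring to watch holds five atoms at the saddle point, N2, N8, N3, C5 and C4, and the step they belong to is this one: `Clc1cccc([N:3]=[N+:8]=[N-:2])c1.COC(=O)[CH:4]=[CH2:5]>>COC(=O)[C@@H:4]1[N:2]=[N:8][N:3](c2cccc(Cl)c2)[CH2:5]1`.

As drawn, from left to right, this step is a 1,3-dipolar cycloaddition of an azide to an alkene.

What can be read from the drawing before any energy is asked for? The azide nitrogen N3 carries the benzene ring with its chlorine, and N2 is the terminal nitrogen at the other end of the azide. On the alkene, C4 carries the ester group and C5 is the methylene end. Two bonds form: N3-C5 and N2-C4. C5-C4 drops to a single bond, and N3-N8 drops to a single bond.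

A barrier stands at some level, so which level produced the structures? The saddle point and the minima on both sides were optimised at B3LYP-D3(BJ)/def2-SVP, and every other level in this account is a single point on those geometries. The level is B3LYP-D3(BJ)/def2-SVP in the gas phase, the energies are given in electronic energy and a barrier is counted from the separated molecules, unless something else is named.

How high is the barrier on this footing? The calculation gives a 10.6 kcal/mol barrier at B3LYP-D3(BJ)/def2-SVP in the gas phase, in electronic energy, above the separated molecules. Is that number tied to its basis set? With the basis set changed and the functional kept, the single point arrives at a 14.1 kcal/mol barrier at B3LYP-D3(BJ)/def2-TZVP//B3LYP-D3(BJ)/def2-SVP in the gas phase, in electronic energy, above the separated molecules. And with a different functional on that basis set? This level yields a 13.0 kcal/mol barrier at PBE0-D3(BJ)/def2-TZVP//B3LYP-D3(BJ)/def2-SVP in the gas phase, in electronic energy, above the separated molecules. A third functional on the same basis set brings a 16.2 kcal/mol barrier at ωB97M-V/def2-TZVP//B3LYP-D3(BJ)/def2-SVP in the gas phase, in electronic energy, above the separated molecules.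

Does the energy of the whole step depend on the level as well? The geometry's own level has a -26.3 kcal/mol reaction energy at B3LYP-D3(BJ)/def2-SVP in the gas phase, in electronic energy, between the separate, relaxed molecules of the two sides. The change of basis set brings a -19.8 kcal/mol reaction energy at B3LYP-D3(BJ)/def2-TZVP//B3LYP-D3(BJ)/def2-SVP in the gas phase, in electronic energy, between the separate, relaxed molecules of the two sides. The second functional yields a -29.6 kcal/mol reaction energy at PBE0-D3(BJ)/def2-TZVP//B3LYP-D3(BJ)/def2-SVP in the gas phase, in electronic energy, between the separate, relaxed molecules of the two sides. The third arrives at a -28.7 kcal/mol reaction energy at ωB97M-V/def2-TZVP//B3LYP-D3(BJ)/def2-SVP in the gas phase, in electronic energy, between the separate, relaxed molecules of the two sides.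

How large is each gap, counted against the level that produced the geometry? Take the change of basis set: set against B3LYP-D3(BJ)/def2-SVP, B3LYP-D3(BJ)/def2-TZVP//B3LYP-D3(BJ)/def2-SVP raises the barrier, counted from the separated molecules, by 3.5 kcal/mol; both barriers are in electronic energy in the gas phase. Now the second functional: set against B3LYP-D3(BJ)/def2-SVP, PBE0-D3(BJ)/def2-TZVP//B3LYP-D3(BJ)/def2-SVP raises the barrier, counted from the separated molecules, by 2.4 kcal/mol; both barriers are in electronic energy in the gas phase. And the third: set against B3LYP-D3(BJ)/def2-SVP, ωB97M-V/def2-TZVP//B3LYP-D3(BJ)/def2-SVP raises the barrier, counted from the separated molecules, by 5.6 kcal/mol; both barriers are in electronic energy in the gas phase.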